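Let us start at the reactant end, with both partners still intact on the board. One is `Br[C:2]#[N+:1][O-:3]`: a bromine on C2, a triple bond drawn from C2 to N1, and N1 carrying the formal positive charge next to the negative O3. The other is `CC(=O)O[CH:8]=[C:6](C)C`: a double bond C6-C8, with two methyl groups on C6 and the acetoxy oxygen and one hydrogen on C8. The product we write beside them is `CC(=O)O[C@@H:8]1[O:3][N:1]=[C:2](Br)[C:6]1(C)C`, a five-membered ring made of C8, O3, N1, C2 and C6.

Reading the two drawings against each other, two bonds form. C2-C6 forms, joining the bromine-bearing carbon to the dimethyl carbon. O3-C8 forms, joining the terminal oxygen to the acetoxy carbon. Inside the partners, C6-C8 drops to a single bond, and the triple bond drawn at C2-N1 is drawn double in the ring. At the saddle point the reacting atoms form a ring of five atoms.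

What do we want to know as we walk along? Where on the path does the transition state lie? How high is it? Do the bonds change in one go or in separate episodes? And where do the two new bonds stand at a point in the middle and at a point near the end?

We need conventions to talk about any of this. On bonding, the bond orders are of Wiberg's kind, in the IAO basis. On energies, what follows is electronic energy at B3LYP-D3(BJ)/def2-SVP in the gas phase wherever nothing else is named, with each barrier counted from the complex of the two partners.

Now we walk. We ask for the position of the saddle point, and the calculation places it for us: the transition state lies at 24% of the stretch of the path in which the bonds change. Going by the bonds themselves, judged by how far the bond changes have come, the transition state is early. For its height we find a 14.0 kcal/mol barrier in electronic energy above the complex of the two partners at B3LYP-D3(BJ)/def2-SVP in the gas phase. A single point on the same geometry gives a 17.6 kcal/mol barrier in electronic energy above the complex of the two partners at ωB97M-V/def2-TZVP//B3LYP-D3(BJ)/def2-SVP in the gas phase.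

On the question of episodes, along the path the bonds change in one stage.

Next we move past the top and look at the two contacts across the ring, carbon to carbon on one side and oxygen to carbon on the other. There, at 51% of the stretch of the path in which the bonds change the electronic energy at B3LYP-D3(BJ)/def2-SVP in the gas phase is 4.8 kcal/mol above the complex of the two partners, with C2-C6 at 1.94 Å (bond order 0.63), O3-C8 at 2.17 Å (0.43). Each new bond also has its own marker on the path. For the carbon-carbon contact, C2-C6 reaches half of its change at 41% of the stretch of the path in which the bonds change. For the oxygen-carbon contact, O3-C8 reaches half of its change at 55% of that stretch.

What remains is the product end. We keep our eyes on the same two distances and on the energy as the ring settles toward the structure we drew, and the computed path shows that at 98% of the stretch of the path in which the bonds change the electronic energy at B3LYP-D3(BJ)/def2-SVP in the gas phase is 37.0 kcal/mol below the complex of the two partners, with C2-C6 at 1.56 Å (bond order 0.95), O3-C8 at 1.58 Å (0.85).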